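`c1coc([C:8](c2ncco2)=[CH:2][CH2:7][N:4]=[N+:3]=[N-:6])n1`

The bond to be made is N6-C8 and the bond to be broken is N4-C7, both read off the labelled reaction `c1coc([C:8](c2ncco2)=[CH:2][CH2:7][N:4]=[N+:3]=[N-:6])n1>>c1coc([C:8](c2ncco2)([N:6]=[N+:3]=[N-:4])[CH:2]=[CH2:7])n1`. The step drawn here, read from left to right, is a [3,3]-sigmatropic shift of an allylic azide (Winstein rearrangement). The reactant is an organic azide on a chain of three carbons, C7, C2 and C8. C7 is a methylene carbon that carries the azide through N4. C2 is a methine carbon with one hydrogen, and C8 is a carbon with no hydrogen, joined to C2 by a double bond. The azide runs N4, N3, N6: N4 is the nitrogen bonded to carbon, N3 is the central nitrogen with a formal positive charge, and N6 is the terminal nitrogen with a formal negative charge. C8 bears two identical oxazole rings, each attached through the ring carbon that lies between the ring oxygen and the ring nitrogen. Each oxazole is a five-membered ring of three carbons, one oxygen and one nitrogen. C2 and C7 bear no ring, and beyond the chain they carry hydrogen alone. Six atoms take part, in the sequence N6, N3, N4, C7, C2, C8, and the new bond joins the two ends of that sequence. As N6-C8 forms, the azide moves to the carbon that holds the two oxazole rings. N4-C7 breaks in the same step, which leaves C7 with its two hydrogens and no nitrogen. C2-C8 drops to a single bond and C7-C2 rises to a double bond. The product is therefore an isomer of the reactant. In it, C8 carries four groups: the two oxazole rings, the azide through N6, and a vinyl group made of C2 and C7, with C7 as its terminal methylene. The azide has turned end for end: N6 is now the nitrogen bonded to carbon, and N4 is the terminal nitrogen with the formal negative charge. N3 stays the central nitrogen with the formal positive charge, drawn with a double bond to each neighbour on both sides of the reaction. The two oxazole rings are drawn alike in reactant and product.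

A bond's progress is the share made of its change in Wiberg bond order from end to end of the path; the energies, electronic, in the gas phase, at B3LYP-D3(BJ)/def2-SVP, count from the minimum at the reactant end of the path. The barrier comes to 27.2 kcal/mol, the reaction energy to +11.5 kcal/mol. The saddle point in numbers: N6-C8 2.16 Å (bond order 0.31) and N4-C7 2.40 Å (bond order 0.20). On the mean the two forming and breaking bonds have come 56% of their way at the saddle point; the 72 steps of its class computed alike show a median of 52%, eight of ten between 49% and 54%: this step lies over the upper end of that span. Halved at the median of their reaction energies, +3.5 kcal/mol, these steps show a median of 50% at the saddle points of the less uphill half and of 54% in the other half: in this class the bonds have come less far at the saddle points of the less uphill steps; this step is of the more uphill half. Beside two other classes computed alike, from the most downhill on, each with its median reaction energy and the median of how far the bonds have come at its saddle points: 376 steps of the kind a retro-Diels-Alder loss of dinitrogen from the bicyclic adduct of an azine and an alkene: -35.3 kcal/mol, 39%; 407 steps of the kind a 1,3-dipolar cycloaddition of a nitrone to an alkene: -20.2 kcal/mol, 39%; this step's own class, 72 steps: +3.5 kcal/mol, 52%. Over the steps of this step's class the bond in N6-C8's place is the further along at the saddle point in 0 of every 100, the one in N4-C7's place in 90; in 10 the two are level or no call can be made; in this step N4-C7 is the further along. Within 3 points of the median of this step's class: there lie eight of ten or more of its steps, and so much a next step of the class has to allow for; less far the less uphill that next step is.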